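`[O:3]=[C:1]=[CH2:5].C=[C:2](C#N)[NH:4]C`

Two bonds have to be made here, C5-C2 and N4-C1, and N4-C2 has to be broken. The partners are the ketene `[O:3]=[C:1]=[CH2:5]` and the enamine `C=[C:2](C#N)[NH:4]C`. In the ketene, C1 carries the oxygen O3 and the methylene end C5. In the other molecule, C2 holds a cyano group, a terminal methylene group and the methylamino nitrogen N4. The product `C=[C:2](C#N)[CH2:5][C:1](=[O:3])[NH:4]C` has C5 and C1 of the ketene sitting between C2 and N4, so the nitrogen ends up as part of an amide and C2 is bound to carbon where it used to be bound to nitrogen. C5-C1, drawn double in the ketene, drops to a single bond in the product. At the saddle point four of the labelled atoms form a ring, and a bond that changes only in its computed order, not in the drawing, lies outside that ring.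

For somebody planning chemistry around such an insertion, the practical questions are plain. How high is the barrier? And how far does the number depend on the level at which the energy is taken? A word on bookkeeping comes first: barriers are counted from the separated molecules; unless something else is named they are given in electronic energy, in the gas phase, at B3LYP-D3(BJ)/def2-SVP. The saddle point and the minima on both sides were optimised at B3LYP-D3(BJ)/def2-SVP, and the other levels are single points on those structures.

With that settled, the barrier in electronic energy above the separated molecules in the gas phase, always with the saddle point and the minima on both sides as optimised at B3LYP-D3(BJ)/def2-SVP, comes to 49.0 kcal/mol at B3LYP-D3(BJ)/def2-SVP, 55.3 kcal/mol at B3LYP/def2-SVP and 52.8 kcal/mol at ωB97M-V/def2-TZVP.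

Now the differences against the level of the geometries, taken in the same order. To begin with the same functional name and basis set, set against B3LYP-D3(BJ)/def2-SVP, B3LYP/def2-SVP//B3LYP-D3(BJ)/def2-SVP raises the barrier, counted from the separated molecules, by 6.3 kcal/mol, both in electronic energy in the gas phase. For the remaining level, set against B3LYP-D3(BJ)/def2-SVP, ωB97M-V/def2-TZVP//B3LYP-D3(BJ)/def2-SVP raises the barrier, counted from the separated molecules, by 3.9 kcal/mol, both in electronic energy in the gas phase.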